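`[CH:1]#[N+:2][CH2-:3].CC/[CH:4]=[CH:8]/C=O>>CC[C@@H:4]1[CH:1]=[N:2][CH2:3][C@H:8]1C=O`

`[CH:1]#[N+:2][CH2-:3].CO/[CH:4]=[CH:8]/C=O>>CO[C@H:4]1[CH:1]=[N:2][CH2:3][C@@H:8]1C=O`

One class holds both reactions shown: taken from left to right as drawn, either one is a 1,3-dipolar cycloaddition of a nitrile ylide to an alkene.

The single change from the ethyl member to the methoxy member is one group: an ethyl group in the one, a methoxy group attached through its oxygen in the other. On the left-hand side of each reaction stand two molecules: the nitrile ylide, with a carbon-nitrogen triple bond, a positive charge on N2 and a negative charge on C3; and an open-chain alkene with the double bond C4-C8 and an aldehyde group on C8. On the right-hand side stands one molecule, a five-membered ring of C1, N2, C3, C8 and C4. Its new bonds are C1-C4 and C3-C8. C4-C8 drops to a single bond, the carbon-nitrogen triple bond stands as a double bond, the formal charges are gone, and no bond is lost. On both sides the changed group stands directly on C4, one of the atoms whose bonds change.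

Neither kind of energy has structures of its own: structures and harmonic frequencies are those of B3LYP-D3(BJ)/def2-SVP; the four reaction energies are computed at B3LYP-D3(BJ)/def2-SVP for the gas phase; which member has the lower, that is the more negative, reaction energy is said only for differences above 1.0 kcal/mol; right-hand side less left-hand side, taken between the separate, relaxed molecules of the two sides: that is either member's reaction energy; the conditions behind a free energy are an ideal gas at 1 atm for each molecule, and 298.15 K; two molecules end as one in both reactions: translation and rotation are given up for vibration, a loss of entropy that the free energy counts and the electronic energy does not.

The ethyl member's reaction energy in electronic energy amounts to -65.2 kcal/mol, the methoxy member's to -57.4 kcal/mol: the ethyl member is lower in reaction energy by 7.8 kcal/mol.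

For the reaction energy in free energy the calculation returns -46.5 kcal/mol for the ethyl member and -40.2 kcal/mol for the methoxy member; the difference comes to 6.3 kcal/mol, and the lower value belongs to the ethyl member.

On paper, the methoxy member's reaction forwards and the ethyl member's backwards add up to an exchange, whose energy is the methoxy member's reaction energy less the ethyl member's.

On going from electronic energy to free energy the reaction energy of the ethyl member shifts by +18.7 kcal/mol, the one of the methoxy member by +17.2 kcal/mol; that takes the difference from +7.8 kcal/mol to +6.3 kcal/mol: a change of 1.5 kcal/mol.

In this class, where 328 pairs of 315 reactions are counted, the median shift of a reaction energy is 19.5 kcal/mol in size, the median change of a difference 0.5 kcal/mol; eight in ten differences change by 0.9 kcal/mol or less; a lower member is named in electronic energy in 225 pairs; in free energy that member stays lower in 198, gives way in none, and the call is too close in 27; this pair was itself counted for the class.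

In the case of one more pair from this class, take the difference in free energy to be its value in electronic energy: within 0.9 kcal/mol of that value eight times out of ten; of the 225 ranked pairs the ranking survives in 198; for a single reaction energy the median shift is 19.5 kcal/mol: at least twice a difference's 0.5 kcal/mol; agreement between the two settings is counted; the accuracy of the harmonic treatment is a separate matter.

The rule, applied to this pair, misses by 1.5 kcal/mol, outside the 0.9 kcal/mol allowed; the ranking is the same both times: the ethyl member lies lower in electronic energy and in free energy.

How often such an estimate holds was counted on some computed cases of the class; for further cases it may hold less often.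

B3LYP-D3(BJ)/def2-SVP puts the electronic reaction energies too high: on the same geometries ωB97M-V/def2-TZVP gives -72.1 kcal/mol for the ethyl member and -65.3 kcal/mol for the methoxy member.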